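How high is the barrier for `C=C[N:4]=[N+:1]=[N-:6].C[C:5]#[C:9]C1CCC1>>C=C[n:4]1[n:1][n:6][c:5](C)[c:9]1C1CCC1`, how long are the two forming bonds at the transition state, and where along the path does that transition state lie?

On seeing the structures, the forecaster judged that the alkyne would be electronically unremarkable, since neither of its substituents would act as an activating acceptor. The step drawn here, read from left to right, is a 1,3-dipolar cycloaddition of an azide to an alkyne. Partner A is `C=C[N:4]=[N+:1]=[N-:6]`, which bears N1, N4 and N6, and partner B is `C[C:5]#[C:9]C1CCC1`, which bears C5 and C9.

The drawing can be read directly. N4 carries the vinyl group, N6 is the bare terminal nitrogen, and N1 stands between them. C5 carries the methyl group and C9 carries the cyclobutyl ring. Two bonds form, N4-C9 and N6-C5. The three nitrogens and the two alkyne carbons thereby become one ring, so the drawn product holds a five-membered ring of three nitrogens and two carbons.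

The forecaster reasoned that the height of the barrier would be controlled mainly by the energetic cost of bending the azide and distorting the alkyne. The forecaster argued that the vinyl group on N4 would conjugate with the azide and slightly stabilise the dipole. It reasoned that this would push the barrier up a little.

For the lengths, the forecaster thought that the two alkyl groups would differ little in electronic terms. It reasoned that the main difference between the alkyne ends would be one of size, with the cyclobutyl ring taking up more room than the methyl group. It concluded that N4-C9 would be the longer of the two bonds at the transition state, with a substituent at each of its ends. It reasoned that N6-C5 would be somewhat shorter, with a bare terminal nitrogen at one end and a methyl-bearing carbon at the other.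

The forecaster expected the closure of the new ring to release a great deal of energy. It reasoned that the transition state should therefore be early, and it pictured both new bonds as still long next to those of the finished ring.

The computed path can now be followed from the separated molecules onward. Along the path the bonds change in one stage. Its saddle point has a single imaginary frequency of 355i cm-1. N4-C9 makes up 25% of the stretching of the two forming bonds in the imaginary mode, while N6-C5 makes up 75% of the stretching of the two forming bonds in the imaginary mode.

The question of lengths comes next, beginning with the bond to the cyclobutyl-bearing carbon. The optimised transition state has an N4-C9 distance of 2.27 Å at the transition state. The forecast of 2.28 Å for N4-C9 turned out 0.01 Å too long, which counts as a hit. The bond from the bare terminal nitrogen to the methyl-bearing carbon shows an N6-C5 distance of 2.11 Å. The forecast of 2.18 Å for N6-C5 turned out 0.07 Å too long, which counts as a hit. The yardstick lies in the product, with an N4-C9 distance of 1.38 Å at the product end of the path and an N6-C5 distance of 1.37 Å.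

Charges are IAO charges and bond orders are Wiberg bond orders in the IAO basis, at B3LYP-D3(BJ)/def2-SVP. On the left side of the reaction, C9-C5 is drawn as a triple bond and N1-N6 as a double bond. How far have the bonds come by the transition state? The two forming bonds show N4-C9 with a bond order of 0.23 at the transition state and N6-C5 with a bond order of 0.32. In the same structure the two drawn multiple bonds show N1-N6 with a bond order of 2.10 and C9-C5 with a bond order of 2.45. N4-C9 has covered 19% of the way to its product bond order, and N6-C5 has covered 24% of the way to its product bond order. At the transition state, N6-C5 and N4-C9 are about equally far along. On average the two forming bonds stand at 22% of their change in bond order at the transition state. On the position of the saddle point along the path, the blind forecast that the transition state would be early holds: this is an early transition state. Turning to charge, partner A has taken up 0.09 e of charge at the transition state, and partner B has given up 0.09 e of charge at the transition state.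

What remains is the energy of the step. Unless something else is named, barriers are counted from the separated molecules and given in electronic energy, in the gas phase, at ωB97M-V/def2-TZVP//B3LYP-D3(BJ)/def2-SVP. Across the step as a whole the calculation places a reaction energy of -70.0 kcal/mol in electronic energy between the separate, relaxed molecules of the two sides at ωB97M-V/def2-TZVP//B3LYP-D3(BJ)/def2-SVP in the gas phase. Reaching the saddle point means deforming both molecules and letting them interact in their deformed shapes. The electronic distortion energy of partner A at B3LYP-D3(BJ)/def2-SVP in the gas phase, 19.9 kcal/mol, is larger than that of partner B, 9.1 kcal/mol. The 19.9 kcal/mol of electronic energy to distort partner A, the 9.1 kcal/mol of electronic energy to distort partner B and the electronic interaction energy of -14.8 kcal/mol between them add up to the barrier of 14.2 kcal/mol in electronic energy above the separated molecules at B3LYP-D3(BJ)/def2-SVP in the gas phase. For the question posed at the start, the calculation arrives at a barrier that comes to 20.6 kcal/mol in electronic energy above the separated molecules at ωB97M-V/def2-TZVP//B3LYP-D3(BJ)/def2-SVP in the gas phase. The blind forecast of 27.0 kcal/mol for the barrier in electronic energy above the separated molecules at ωB97M-V/def2-TZVP//B3LYP-D3(BJ)/def2-SVP in the gas phase turned out 6.4 kcal/mol too high.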